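`N#CC[C:6]1=[CH:9][CH2:4][O:8][S@:3](=O)[CH2:2]1`

Two bonds have to break, C2-S3 and C4-O8, in the step we have on the board: `N#CC[C:6]1=[CH:9][CH2:4][O:8][S@:3](=O)[CH2:2]1>>N#CC[C:6]([CH:9]=[CH2:4])=[CH2:2].O=[S:3]=[O:8]`. Let us read the left side slowly. The ring has six atoms, and going round it we meet C6, C9, C4, O8, S3 and C2, with C2 joined back to C6. C6 carries the cyanomethyl group. C6 and C9 share the one carbon-carbon double bond of the ring. S3 carries a second oxygen outside the ring, drawn double, and O8 bridges S3 and C4.

On the right side we find two molecules. One is a chain of four carbons, C2, C6, C9 and C4, still bearing the cyanomethyl group on C6. The other is sulfur dioxide, which holds S3, O8 and the oxygen that stood outside the ring. The step drawn here, read from left to right, is a retro-hetero-Diels-Alder loss of sulfur dioxide from a sultine to a diene.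

The drawing changes in other bonds as well. C2-C6 rises to a double bond, C9-C4 rises to a double bond, C6-C9 drops to a single bond, and O8-S3 rises to a double bond. C2 and C4 are the two methylene ends of the diene on the right side.

Now we walk the path from the ring towards the two molecules, with our eyes on C2-S3 and C4-O8. Unless something else is named, an energy here is an electronic energy at B3LYP-D3(BJ)/def2-SVP in the gas phase, and a barrier is counted from the minimum at the reactant end of the path. Bond orders are Wiberg bond orders in the IAO basis.

Partway up the climb we stop at S3 and O8, and at the carbons they are bonded to, C2 and C4: at 27% of the stretch of the path in which the bonds change the electronic energy at B3LYP-D3(BJ)/def2-SVP in the gas phase is 9.9 kcal/mol above the minimum at the reactant end of the path, with C2-S3 at 2.06 Å (bond order 0.67), C4-O8 at 1.60 Å (0.80).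

Where does the transition state lie? The transition state lies at 50% of the stretch of the path in which the bonds change. How far have the bond changes come at that point? Judged by how far the bond changes have come at the transition state, 56% on average (under 40% early, over 60% late), the transition state is central; the per cent of the stretch says where it lies on the way, which is another measure. And how high is the transition state? We find a barrier in electronic energy above the minimum at the reactant end of the path at B3LYP-D3(BJ)/def2-SVP in the gas phase that comes to 19.4 kcal/mol. Right beside it stands a barrier in electronic energy above the minimum at the reactant end of the path at ωB97M-V/def2-TZVP//B3LYP-D3(BJ)/def2-SVP in the gas phase that comes to 23.7 kcal/mol. Along the path the bonds change in one stage.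

Past the saddle we look again at C2-S3 and C4-O8: at 98% of the stretch of the path in which the bonds change the electronic energy at B3LYP-D3(BJ)/def2-SVP in the gas phase is 10.1 kcal/mol above the minimum at the reactant end of the path, with C2-S3 at 2.71 Å (bond order 0.11), C4-O8 at 2.64 Å (0.05). The point at 98% of that stretch is not the path's end: its energy stands 2.4 kcal/mol above the minimum at the product end of the path. The calculation gives a reaction energy of 7.7 kcal/mol in electronic energy between the minima at the two ends of the path at B3LYP-D3(BJ)/def2-SVP in the gas phase.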